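`[CH:5]#[N+:4][S-:3].C[C:9](C)=[CH:7]C1CC1>>C[C:9]1(C)[CH:5]=[N:4][S:3][C@H:7]1C1CC1`

`C[C:5]#[N+:4][S-:3].C[C:9](C)=[CH:7]C1CC1>>C[C:5]1=[N:4][S:3][C@@H:7](C2CC2)[C:9]1(C)C`

Read from left to right, both reactions drawn here are of one class: each is a 1,3-dipolar cycloaddition of a nitrile sulfide to an alkene.

Both reactions use the same alkene partner. Its double bond joins C7 and C9; C9 carries two methyl groups, and C7 carries a hydrogen atom and a cyclopropyl ring. Both also use a nitrile sulfide as the three-atom partner, an unbranched chain of C5, N4 and S3 with a triple bond between C5 and N4, a formal positive charge on N4 and a formal negative charge on S3. Two new bonds form: C5-C9 and S3-C7. As drawn, nothing breaks outright, but C5-N4 drops to a double bond and C9-C7 drops to a single bond. The one change between the two reactions is the group on C5, and C5 is itself a reacting atom, taking on one of the new bonds. In the hydrogen member that group is a hydrogen atom; in the methyl member it is a methyl group. The product of each reaction is a five-membered ring running S3, N4, C5, C9, C7 and back to S3. The ring has its double bond between C5 and N4, and every ring carbon keeps the groups it came with.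

The geometries come from B3LYP-D3(BJ)/def2-SVP for both kinds of energy, the harmonic frequencies from the same level; a gap is called only where it is larger than 1.0 kcal/mol; the barriers are given at B3LYP-D3(BJ)/def2-SVP, in the gas phase, all of them; a barrier means, for both members, the height above the separated molecules; a zero-point-corrected energy holds the electronic energy and the zero-point energy of the harmonic vibrations.

In electronic energy one finds a barrier of 6.5 kcal/mol for the hydrogen member and of 8.8 kcal/mol for the methyl member; the gap is 2.3 kcal/mol, and the lower barrier is the hydrogen member's.

The hydrogen member comes to a barrier of 7.7 kcal/mol in the zero-point-corrected energy, the methyl member to one of 9.8 kcal/mol: the hydrogen member has the lower barrier, by 2.1 kcal/mol.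

The change from electronic energy to the zero-point-corrected energy moves the hydrogen member's barrier by +1.2 kcal/mol and the methyl member's by +1.0 kcal/mol: the gap (the methyl member's barrier less the hydrogen member's) goes from +2.3 kcal/mol to +2.1 kcal/mol and so moves by 0.2 kcal/mol.

For the 522 pairs counted in this class, which 364 reactions make up, barriers move by 1.1 kcal/mol in the median, gaps by 0.1 kcal/mol, each taken without its sign; in eight of ten pairs the gap moves by 0.3 kcal/mol at most; among the 284 pairs with a called gap in electronic energy the order is the same in the zero-point-corrected energy for 270, the other way round for none and too close to call for 14; this pair is one of those counted.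

With a further pair of the class in view, the gap in electronic energy carries over to the zero-point-corrected energy as it is, within 0.3 kcal/mol in eight cases of ten; a barrier by itself moves by 1.1 kcal/mol in the median, at least twice as far as a gap (0.1 kcal/mol); how true the harmonic treatment is lies outside these numbers.

Here the gap moves by 0.2 kcal/mol, which is within the allowance of 0.3 kcal/mol; the hydrogen member has the lower barrier in electronic energy and in the zero-point-corrected energy alike: the order holds.

How often such an estimate holds was counted on some computed cases of the class; for further cases it may hold less often.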